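`COc1cccc([C-:9]([CH:2]=[CH2:4])[N+:5](C)=[CH2:6])c1>>COc1cccc([C:9]2=[CH:2][CH2:4][CH2:6][N:5]2C)c1`

`C[N+:5]([C-:9](c1ccccc1F)[CH:2]=[CH2:4])=[CH2:6]>>C[N:5]1[C:9](c2ccccc2F)=[CH:2][CH2:4][CH2:6]1`

The pair shown is made of two reactions of a single class: from left to right as drawn, a 1,5-electrocyclisation of a C-vinyl azomethine ylide each time.

Only one thing differs between the two drawings: the aryl group on C9, which is 3-methoxyphenyl in the 3-methoxyphenyl member and 2-fluorophenyl in the 2-fluorophenyl member. Left-hand side, both members: an open chain with a formal minus charge on C9 and a formal plus charge on N5. C9 is bonded to N5 and to C2, C2-C4 is a double bond ending in a methylene carbon, and N5-C6 is a double bond ending in another. Right-hand side, both members: a neutral five-membered ring. Its ring atoms run N5, C9, C2, C4, C6. The new bond is C4-C6, which forms between the two methylene ends and closes the ring. No bond is lost outright. C2-C4 drops to a single bond, N5-C6 drops to a single bond, and C9-C2 rises to a double bond. The changed group stands directly on C9 on both sides, and C9 is an end of the C9-C2 bond. From the new C4-C6 bond it is further off, with C2 on the way to C4 and N5 on the way to C6. Within the aryl ring, the methoxy group is meta and the fluorine ortho to the ring carbon bonded to C9.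

In the solvent model no structure is relaxed again: reactants and products stand as optimised in the gas phase; neither the kind of energy nor the level changes: each number is an electronic reaction energy at B3LYP-D3(BJ)/def2-SVP; both reaction energies are defined alike: the difference between the reactant and the product, each at its lowest located minimum, with the left-hand side subtracted; two reaction energies within 1.0 kcal/mol of each other are too close to call; otherwise the more negative one is named as the lower.

For the reaction energy in the gas phase the calculation returns -38.6 kcal/mol for the 3-methoxyphenyl member and -36.6 kcal/mol for the 2-fluorophenyl member; the two differ by 2.0 kcal/mol, with the 3-methoxyphenyl member the lower.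

The 3-methoxyphenyl member's reaction energy in a conductor-like polarizable continuum model of acetonitrile amounts to -37.3 kcal/mol, the 2-fluorophenyl member's to -35.7 kcal/mol, so that the 3-methoxyphenyl member lies 1.6 kcal/mol lower.

Run the 2-fluorophenyl member's reaction forwards and the 3-methoxyphenyl member's backwards, on paper: the energy of that exchange is the 2-fluorophenyl member's reaction energy less the 3-methoxyphenyl member's.

Putting the conductor-like model of acetonitrile in place of the gas phase shifts the 3-methoxyphenyl member's reaction energy by +1.3 kcal/mol and the 2-fluorophenyl member's by +0.9 kcal/mol; with its sign, the difference is +2.0 kcal/mol before and +1.6 kcal/mol after the change, 0.4 kcal/mol apart.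

For this class the count runs over 122 pairs, which draw on 78 reactions: 0.7 kcal/mol is the median size of a difference's change, 1.8 kcal/mol that of a reaction energy's shift; in eight pairs out of ten the change is 1.5 kcal/mol or less; ranking is possible in the gas phase for 107 pairs: in the conductor-like model of acetonitrile the ranking comes out the same in 93, opposite in 1, too close to call in 13; this pair was itself counted.

For one more pair from the class, no correction is applied: the difference in the gas phase is taken over in the conductor-like model of acetonitrile, and eight times out of ten that misses by 1.5 kcal/mol or less; the ranking is kept in 93 of 107 ranked pairs; one reaction energy alone shifts by 1.8 kcal/mol in the median, at least double the 0.7 kcal/mol of a difference; the counts compare one setting with the other and give no verdict on the continuum model.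

This pair: a change of 0.4 kcal/mol in the difference, within the 1.5 kcal/mol that covers eight pairs in ten; and the 3-methoxyphenyl member keeps the lower reaction energy from the gas phase to the conductor-like model of acetonitrile.

How often such an estimate holds was counted on some computed cases of the class; for further cases it may hold less often.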